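Look at the step on the board with me: `C[C:9]#[N+:3][CH2-:7].C[C:4](C1CC1)=[CH2:2]>>C[C:9]1=[N:3][CH2:7][C@@:4](C)(C2CC2)[CH2:2]1`. The forecaster pictured a linear dipole with a carbanion-like end at C7 and an electrophilic carbon at C9. As drawn, from left to right, this step is a 1,3-dipolar cycloaddition of a nitrile ylide to an alkene. Partner A is `[CH2-:7][N+:3]#[C:9]C`, which bears N3, C7 and C9, and partner B is `[CH2:2]=[C:4](C)C1CC1`, which bears C2 and C4. The drawings show what has to happen: C9-C2 forms, C7-C4 forms, C9-N3 drops from a triple to a double bond, and C2-C4 drops to a single bond. The product is a five-membered ring.

You have only the structures so far, so what would you ask next? Ask which end of the alkene meets which end of the dipole, and how hard each meeting is. The forecaster reasoned that the cyclopropyl group on C4 would donate through its bent bonds and make the alkene somewhat electron-rich. That should help the filled orbital of the alkene interact with the empty orbital of the dipole centred on C9. The forecaster argued that the largest filled-orbital lobe of the alkene would sit on the unsubstituted end at C2. The forecaster assumed that C2 would also be open to approach. The forecaster concluded that C9-C2 should be well along at the saddle point.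

And what about C4? That carbon would become quaternary with a methyl and a cyclopropyl group on it, so the approach of C7 should be hindered. The forecaster reasoned that positive character growing at C4 would be stabilised by the cyclopropyl group. The forecaster expected an uneven saddle point with C9-C2 short and C7-C4 much longer.

How far along the path should that saddle point lie? The forecaster reasoned that turning pi bonds into sigma bonds would release much energy and relieve the charge separation of the ylide. Such a strongly exothermic step should have an early transition state with both forming bonds still long. And how high should the barrier be? The forecaster judged that the approach to the quaternary centre and the weak electrophilicity of an alkyl alkene would raise it a little.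

Now to the calculation. Energies are given in electronic energy with zero-point energy at ωB97M-V/def2-TZVP//B3LYP-D3(BJ)/def2-SVP in the gas phase, unless something else is named, and a barrier is counted from the separated molecules. What does it cost to bring the partners to the transition state? The electronic distortion energy of partner A at B3LYP-D3(BJ)/def2-SVP in the gas phase, 11.2 kcal/mol, is larger than that of partner B, 5.4 kcal/mol. The 11.2 kcal/mol of electronic energy to distort partner A, the 5.4 kcal/mol of electronic energy to distort partner B and the electronic interaction energy of -10.5 kcal/mol between them add up to the barrier of 6.1 kcal/mol in electronic energy above the separated molecules at B3LYP-D3(BJ)/def2-SVP in the gas phase. How high is the climb at each level of theory? The barrier in electronic energy with zero-point energy above the separated molecules in the gas phase, always with the saddle point and the minima on both sides as optimised at B3LYP-D3(BJ)/def2-SVP, comes to 7.0 kcal/mol at B3LYP-D3(BJ)/def2-SVP, 9.3 kcal/mol at M06-2X/6-311+G(d,p), 6.1 kcal/mol at PBE0-D3(BJ)/def2-SVP, 10.1 kcal/mol at ωB97X-D/6-311+G(d,p) and 10.1 kcal/mol at ωB97M-V/def2-TZVP. The blind forecast of 10.0 kcal/mol for the barrier in electronic energy with zero-point energy above the separated molecules at ωB97M-V/def2-TZVP//B3LYP-D3(BJ)/def2-SVP in the gas phase lies 0.1 kcal/mol under the calculated value and counts as a hit. And the whole step, from one end to the other? The calculation puts it at a reaction energy of -70.9 kcal/mol in electronic energy with zero-point energy between the separate, relaxed molecules of the two sides at ωB97M-V/def2-TZVP//B3LYP-D3(BJ)/def2-SVP in the gas phase.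

Now the geometry, and you begin with the new bond at C2. The product end of the path has C9-C2 measuring 1.52 Å at the product end of the path. The optimised transition state has C9-C2 measuring 2.40 Å at the transition state. The forecast of 2.15 Å for C9-C2 is 0.25 Å shorter than the calculated value. Turn to the new bond at C4. The product end of the path has C7-C4 measuring 1.56 Å at the product end of the path. The transition state has C7-C4 measuring 2.52 Å at the transition state. The forecast of 2.55 Å for C7-C4 is 0.03 Å longer than the calculated value and counts as a hit.

The bond orders are of Wiberg's kind, in the IAO basis and the charges are IAO charges, at B3LYP-D3(BJ)/def2-SVP. Where has the charge gone? Partner A has given up 0.10 e of charge at the transition state, and partner B has taken up 0.10 e of charge at the transition state. How far have the new bonds come? You read a C9-C2 bond order of 0.24 at the transition state and a C7-C4 bond order of 0.22. Inside the partners you find a C2-C4 bond order of 1.64 and a C7-N3 bond order of 1.43. Put on a common scale, C9-C2 has covered 24% of the way to its product bond order, and C7-C4 has covered 23% of the way to its product bond order. At the transition state, C9-C2 and C7-C4 are about equally far along. The saddle point is more even than the forecaster expected. And the path as a whole? The path runs in one stage, and along the path C9-C2 and C7-C4 change together. The two forming bonds have made 24% of their change in bond order on average at the transition state. The blind forecast that the transition state would be early holds: the saddle point is early.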